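Which bonds have to be made and which broken in `C/[N:8]=[N+:1](\C)[N-:4]C(=O)C(F)(F)F.c1cncc([C:3]#[CH:6])c1>>C[N:8]1[N:1](C)[N:4](C(=O)C(F)(F)F)[CH:6]=[C:3]1c1cccnc1`, with N8-C3 and N4-C6 as the new ones?

The step drawn here, read from left to right, is a 1,3-dipolar cycloaddition of an azimine to an alkyne.

Let us take the two partners in turn. The azimine is a chain of three nitrogen atoms: N8, N1 and N4. N8 carries a methyl group and is joined to N1 by a double bond. N1, the middle atom, carries the second methyl group and a formal positive charge. N4 carries the formal negative charge and a trifluoroacetyl group, bound to it through the carbonyl carbon, and N1-N4 is drawn as a single bond. The alkyne is a pyridine ring with an ethynyl group on the carbon meta to the ring nitrogen. C3 is the alkyne carbon bound to the pyridine ring, and C6 is the terminal alkyne carbon, with its one hydrogen. C3-C6 is a triple bond in this molecule.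

Now for the changes. Two bonds form: N8-C3 joins the methyl-bearing end of the chain to the alkyne carbon that holds the pyridine ring, and N4-C6 joins the acylated end to the terminal carbon. No bond is drawn as breaking. N8-N1 drops to a single bond. C3-C6 stands as a double bond in the product, and the drawing of the product shows no formal charge on N1 or N4. The product is a neutral five-membered ring of three nitrogen atoms and two carbon atoms.

Barriers are heights above the separated molecules; nothing was optimised in a solvent model: the gas-phase geometries are kept, and the energy in such a model is computed on them as they are; one level serves throughout, B3LYP-D3(BJ)/def2-SVP, and the energies are electronic.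

The barrier of this step is 10.7 kcal/mol in a conductor-like polarizable continuum model of acetonitrile, 9.7 kcal/mol in the SMD (solvation model based on density) continuum model of acetonitrile: a change of -1.0 kcal/mol.

In the class as counted, 418 steps, the median of the shifts is -1.0 kcal/mol, and -1.5 kcal/mol to -0.5 kcal/mol is the span of eight in ten; this step, itself counted, lies within that span.

Where a further step of this class comes in, the estimate of the barrier in the SMD model of acetonitrile is the value in the conductor-like model of acetonitrile less 1.0 kcal/mol; the margin on that is 0.5 kcal/mol, the farthest that the span runs from its median; no error of a continuum model is in that margin, only the spread of the shift.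

Put to this step, the rule gives 10.7 kcal/mol less 1.0 kcal/mol, or 9.7 kcal/mol: to the tenth the barrier computed in the SMD model of acetonitrile; without the 1.0 kcal/mol of the rule the gap is 1.0 kcal/mol.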